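`[F:4][C:1][F:8].CC[C:7]#[C:5]c1cccc([N+](=O)[O-])c1>>CC[C:7]1=[C:5](c2cccc([N+](=O)[O-])c2)[C:1]1([F:4])[F:8]`

`F[C:1][F:4].CC[C:7]#[C:5]C1OCCO1>>CC[C:7]1=[C:5](C2OCCO2)[C:1]1(F)[F:4]`

One class holds both reactions shown: taken from left to right as drawn, either one is an addition of a singlet carbene to an alkyne (a cyclopropene forms).

One swap separates the two reactions: the 3-nitrophenyl member has a 3-nitrophenyl group on C5 of the alkyne, the 1,3-dioxolan-2-yl member a 1,3-dioxolan-2-yl group there. Left-hand side, each member: two separate molecules, the carbene with its two fluorines on C1, and an alkyne whose triple bond runs between C7 and C5, with an ethyl group on C7. Right-hand side, each member: one molecule, a cyclopropene whose three-membered ring is C1, C5 and C7.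

Bonds, the same for both members: C1-C7 and C1-C5 are new, and neither exists on the left. C7-C5 is drawn triple on the left and double on the right, so one of its three bonds is gone.

Where the changed group sits: directly on C5, on both sides, so it hangs on an atom whose bonds change. On the left C5 is an alkyne carbon, on the right a ring carbon of the double bond. In the 3-nitrophenyl member the attachment point is a carbon of the phenyl ring, and the nitro group stands further off, meta to that carbon. In the 1,3-dioxolan-2-yl member the attachment point is the carbon between the two oxygens of a five-membered ring, so each oxygen is one atom removed from C5.

The reaction energies compared are electronic ones, for the gas phase; at neither level is a structure relaxed again: reactants and products stand as optimised at B3LYP-D3(BJ)/def2-SVP; a reaction energy is, for both members, the difference between the separate, relaxed molecules of the two sides, left-hand side subtracted from right-hand side; which member has the lower, that is the more negative, reaction energy is said only for differences above 1.0 kcal/mol.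

The 3-nitrophenyl member has a reaction energy of -54.1 kcal/mol at M06-2X/def2-TZVP, the 1,3-dioxolan-2-yl member one of -55.6 kcal/mol: a difference of 1.5 kcal/mol, and the 1,3-dioxolan-2-yl member lies lower.

The 3-nitrophenyl member's reaction energy at ωB97M-V/def2-TZVP amounts to -51.4 kcal/mol, the 1,3-dioxolan-2-yl member's to -52.6 kcal/mol; the difference comes to 1.2 kcal/mol, and the lower value belongs to the 1,3-dioxolan-2-yl member.

On paper, the 1,3-dioxolan-2-yl member's reaction forwards and the 3-nitrophenyl member's backwards add up to an exchange, whose energy is the 1,3-dioxolan-2-yl member's reaction energy less the 3-nitrophenyl member's.

Putting ωB97M-V/def2-TZVP in place of M06-2X/def2-TZVP shifts the 3-nitrophenyl member's reaction energy by +2.7 kcal/mol and the 1,3-dioxolan-2-yl member's by +3.0 kcal/mol; with its sign, the difference is -1.5 kcal/mol before and -1.2 kcal/mol after the change, 0.3 kcal/mol apart.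

The count for this class covers 249 pairs built from 147 reactions: the median sizes are 2.7 kcal/mol for the shift of a reaction energy and 0.1 kcal/mol for the change of a difference; in eight pairs out of ten the change stays at 0.2 kcal/mol or less; a lower member is named at M06-2X/def2-TZVP in 81 pairs; at ωB97M-V/def2-TZVP that member stays lower in 71, gives way in none, and the call is too close in 10; the pairs counted for the class include this pair.

If a pair is a new one of this class, carry the difference at M06-2X/def2-TZVP over unchanged; eight times out of ten the difference at ωB97M-V/def2-TZVP lies within 0.2 kcal/mol of that; in 71 of the 81 ranked pairs the lower member stays the same; one reaction energy alone shifts by 2.7 kcal/mol in the median, at least double the 0.1 kcal/mol of a difference; the 0.2 kcal/mol reflects how the differences scatter, not how accurate either level is.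

This pair: a change of 0.3 kcal/mol in the difference, outside the 0.2 kcal/mol that covers eight pairs in ten; the 1,3-dioxolan-2-yl member stays the lower member, at M06-2X/def2-TZVP and at ωB97M-V/def2-TZVP.

How often such an estimate holds was counted on some computed cases of the class; for further cases it may hold less often.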